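At the saddle point of this step, how long is the new bond, and how high is the barrier that leads to it?

The step as drawn is `C1COC([C:5](C2OCCO2)=[O+:3][O-:1])O1>>C1COC([C:5]2(C3OCCO3)[O:1][O:3]2)O1`. As drawn, from left to right, this step is a closure of a carbonyl oxide to a dioxirane.

In the reactant, C5 is doubly bonded to O3, which carries a formal positive charge, and O3 is singly bonded to O1, which carries a formal negative charge. Two identical groups sit on C5. Each group is a five-membered ring with two oxygen atoms, attached through the ring carbon that lies between them. Neither ring gains or loses a bond as drawn.

One bond forms, C5-O1, and C5-O3 drops to a single bond. The oxygen-oxygen bond stays in place as drawn, and C5, O1 and O3 make up the new ring.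

By bond order is meant the Wiberg bond order in the IAO basis, by charge the IAO charge, at B3LYP-D3(BJ)/def2-SVP. How far has C5-O1 come at the saddle point, what remains of the double bond in C5-O3, and where does the saddle point lie between the two ends of the path?

The optimised structures show C5-O1 measuring 1.99 Å at the transition state, and then C5-O1 measuring 1.39 Å at the product end of the path. The saddle point has a bond order of 0.39 for C5-O1 at the transition state and a bond order of 1.37 for C5-O3. C5-O1 stands at 9% of its change in bond order. The transition state is early, and the path has a single stage.

Does the closing oxygen give up charge to the carbon it attacks? The calculation has O1 with a charge of -0.42 e at the reactant end of the path and O1 with a charge of -0.40 e at the transition state. At the other end of the forming bond stand C5 with a charge of 0.22 e at the reactant end of the path and C5 with a charge of 0.35 e at the transition state.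

Now the height of the climb. For this, what follows is electronic energy at ωB97M-V/def2-TZVP on geometries from B3LYP-D3(BJ)/def2-SVP in the gas phase wherever nothing else is named, with each barrier counted from the minimum at the reactant end of the path. The step from the reactant to the saddle point comes out as a barrier of 16.6 kcal/mol at ωB97M-V/def2-TZVP//B3LYP-D3(BJ)/def2-SVP in the gas phase, in electronic energy, above the minimum at the reactant end of the path.

What does a polar continuum do to that climb? The barrier, counted from the reactant at its lowest located minimum, rises by 1.1 kcal/mol on the way from the gas phase into a conductor-like polarizable continuum model of acetonitrile, at B3LYP-D3(BJ)/def2-SVP, in electronic energy.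

Where does the step end? The path closes the ring with a reaction energy of -29.9 kcal/mol at ωB97M-V/def2-TZVP//B3LYP-D3(BJ)/def2-SVP in the gas phase, in electronic energy, between the minima at the two ends of the path.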